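I begin with the two rings as drawn, `C[C@H:1]1[CH:5]=[CH:6][CH2:7][N:9]=[N:2]1` and `CC(=O)c1ccc([C@H:1]2[CH:5]=[CH:6][CH2:7][N:9]=[N:2]2)cc1`. Each ring has six members: C1, C5, C6, C7, N9 and N2. C1 carries the group that varies. It is methyl in one member and 4-acetylphenyl in the other. The acetyl group stands at the para position of that aryl ring. C7 is a methylene end and carries no group. I write the step down: `C[C@H:1]1[CH:5]=[CH:6][CH2:7][N:9]=[N:2]1>>C/[CH:1]=[CH:5]\[CH:6]=[CH2:7].[N:9]#[N:2]`. C1-N2 breaks. C7-N9 breaks. C1-C5 rises to a double bond, and so does C6-C7. C5-C6 drops to a single bond. N9-N2 becomes the triple bond of dinitrogen. The change sits directly on C1, an atom that loses a bond. I commit to that placement.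

The forecaster reasoned that C1 would flatten on the way to the transition state and take on partial pi character. It thought an aryl ring could overlap with that developing p orbital. A methyl group was thought to offer only weak help. The forecaster judged that the acetyl group would slightly weaken the help of the aryl ring. It argued that the extended conjugation should still lower the transition state relative to the alkyl case. It expected the 4-acetylphenyl member to have the lower barrier. It reasoned that the conjugative gain would be incomplete at the transition state. It expected one definite gap in favour of the 4-acetylphenyl member.

Energies now: barriers are counted from the reactant at its lowest located minimum; unless something else is named they are given in electronic energy, in the gas phase, at ωB97M-V/def2-TZVP//B3LYP-D3(BJ)/def2-SVP. On the ordering of the two members, the blind forecast that the 4-acetylphenyl member would have the lower barrier holds: the barrier in electronic energy above the reactant at its lowest located minimum at ωB97M-V/def2-TZVP//B3LYP-D3(BJ)/def2-SVP in the gas phase for the 4-acetylphenyl member, 13.1 kcal/mol, is lower than that for the methyl member, 15.7 kcal/mol. The blind forecast of 2.5 kcal/mol for the gap by which the 4-acetylphenyl member would lie below the other, both barriers taken in electronic energy above the reactant at its lowest located minimum at ωB97M-V/def2-TZVP//B3LYP-D3(BJ)/def2-SVP in the gas phase, came out 0.1 kcal/mol too small, which counts as a hit. Stated from one member to the other, the barrier in electronic energy above the reactant at its lowest located minimum at ωB97M-V/def2-TZVP//B3LYP-D3(BJ)/def2-SVP in the gas phase of the 4-acetylphenyl member lies 2.6 kcal/mol below that of the methyl member.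

I want to see the two saddle points next. I need my terms for that: the bond orders are of Wiberg's kind, in the IAO basis and the charges are IAO charges, at B3LYP-D3(BJ)/def2-SVP. The group sits on C1. The bond to ask about is C1-N2. In the optimised structures, C1-N2 at the transition state of the methyl member, 1.84 Å, is shorter than that bond at the transition state of the 4-acetylphenyl member, 1.97 Å. Now I go to the methylene end of the ring. There, C7-N9 at the transition state of the methyl member, 1.87 Å, is longer than that bond at the transition state of the 4-acetylphenyl member, 1.70 Å. I stay with the 4-acetylphenyl member for one more look: C1-N2 at the transition state of the 4-acetylphenyl member, 1.97 Å, is longer than C7-N9, 1.70 Å. I take each member in turn. For methyl, C7-N9 and C1-N2 are about equally far along at the transition state of the methyl member, and the transition state of the methyl member is central. For the other member, the transition state of the 4-acetylphenyl member is early.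

Charges come next, on the four atoms of the two breaking bonds. At the carbons, the charge on C1 at the transition state of the 4-acetylphenyl member, -0.10 e, is more negative than that at the transition state of the methyl member, -0.06 e, and the charge on C7 at the transition state of the 4-acetylphenyl member, -0.19 e, is more positive than that at the transition state of the methyl member, -0.22 e. On the nitrogens, the charge on N9 at the transition state of the 4-acetylphenyl member, -0.04 e, is more positive than that at the transition state of the methyl member, -0.07 e, and the charge on N2 at the transition state of the methyl member, -0.07 e, and that at the transition state of the 4-acetylphenyl member, -0.07 e, are about the same.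

I follow the step to its end, the diene and dinitrogen. In the calculation, the reaction energy in electronic energy between the separate, relaxed molecules of the two sides at ωB97M-V/def2-TZVP//B3LYP-D3(BJ)/def2-SVP in the gas phase for the 4-acetylphenyl member, -38.6 kcal/mol, is lower than that for the methyl member, -37.3 kcal/mol.

One distance remains to set beside the barrier. Does the C7-N9 distance at the transition state go along with the barrier here?

In this pair the lower barrier in electronic energy above the reactant at its lowest located minimum at ωB97M-V/def2-TZVP//B3LYP-D3(BJ)/def2-SVP in the gas phase goes with the shorter C7-N9 distance at the transition state.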